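`CC(=O)/[CH:7]=[N+:9](\C)[CH2-:8].C[CH:1]=[CH2:6]>>CC(=O)[C@@H:7]1[N:9](C)[CH2:8][CH2:6][C@H:1]1C`

`C/[N+:9]([CH2-:8])=[CH:7]\c1ccc(F)cc1.C[CH:1]=[CH2:6]>>C[N:9]1[CH2:8][CH2:6][C@H:1](C)[C@H:7]1c1ccc(F)cc1`

Taken from left to right as drawn, the one reaction is a 1,3-dipolar cycloaddition of an azomethine ylide to an alkene and so is the other.

The acetyl member and the 4-fluorophenyl member share their alkene, propene, with a methyl group on C1 and C6 as the methylene end. They also share the frame of the ylide: N9 carries a methyl group and the formal positive charge and is double-bonded to C7, while C8 is a methylene carbon with the formal negative charge. The left-hand side of each reaction holds these two separate molecules. The right-hand side holds one uncharged molecule, a pyrrolidine, whose five-membered ring runs through C7, N9, C8, C6 and C1. Two bonds are new on the right-hand side: C7-C1 and C8-C6. C1-C6 drops to a single bond, and the carbon-nitrogen double bond at N9 appears as a single bond on the right-hand side. The one changed group stands on C7. The acetyl member has an acetyl group there, joined through its carbonyl carbon; the 4-fluorophenyl member has a 4-fluorophenyl group, joined through a ring carbon, with fluorine at the opposite ring position. On the left-hand side this group sits directly on C7, an atom that takes a new bond; on the right-hand side it sits on C7 as a ring carbon between N9 and C1.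

The four numbers rest on the structures optimised at B3LYP-D3(BJ)/def2-SVP, on which the harmonic frequencies are computed at the same level; a reaction energy is, for both members, the difference between the separate, relaxed molecules of the two sides, left-hand side subtracted from right-hand side; lower means more negative or less positive, and a lower member is named only where the two differ by more than 1.0 kcal/mol; neither the level nor the medium changes: each number is a reaction energy at B3LYP-D3(BJ)/def2-SVP in the gas phase; in the free energies the temperature is 298.15 K and each molecule is an ideal gas at 1 atm; two molecules end as one in both reactions: translation and rotation are given up for vibration, a loss of entropy that the free energy counts and the electronic energy does not. In electronic energy, -53.7 kcal/mol is computed as the reaction energy of the acetyl member, -68.1 kcal/mol as that of the 4-fluorophenyl member; the 4-fluorophenyl member's reaction energy is the lower of the two, by 14.4 kcal/mol. In free energy the reaction energy of the acetyl member is -35.7 kcal/mol and that of the 4-fluorophenyl member -49.6 kcal/mol: a difference of 13.9 kcal/mol, and the 4-fluorophenyl member lies lower. The 4-fluorophenyl member's reaction energy less the acetyl member's equals the energy of an exchange on paper, in which the 4-fluorophenyl member's reaction runs forwards and the acetyl member's backwards. As the kind of energy changes, the acetyl member's reaction energy shifts by +18.0 kcal/mol, the 4-fluorophenyl member's by +18.5 kcal/mol: the difference goes from -14.4 kcal/mol to -13.9 kcal/mol, a change of 0.5 kcal/mol. For 381 pairs from 354 reactions of the class, the median shift of a reaction energy is 18.6 kcal/mol in size, the median change of a difference 0.5 kcal/mol; eight in ten differences change by 1.0 kcal/mol or less; 298 pairs can be ranked in electronic energy, and in free energy the ranking is unchanged in 278, reversed in none and lost, as too close, in 20; this pair is part of that count. If a further pair from the class is to be judged, estimate the difference in free energy by the one in electronic energy; eight times out of ten the two lie within 1.0 kcal/mol; the lower member stays the lower in 278 of 298 pairs that can be ranked; one reaction energy alone shifts by 18.6 kcal/mol in the median, at least double the 0.5 kcal/mol of a difference; what is measured is the change of the kind of energy, not the error of the harmonic treatment. In this pair the difference changes by 0.5 kcal/mol, within the rule's 1.0 kcal/mol; the 4-fluorophenyl member stays the lower member, in electronic energy and in free energy.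

How often such an estimate holds was counted on some computed cases of the class; for further cases it may hold less often.

On the same geometries the more reliable ωB97M-V/def2-TZVP gives electronic reaction energies of -61.2 kcal/mol for the acetyl member and -76.5 kcal/mol for the 4-fluorophenyl member.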